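Which bonds have to be made and broken in `[CH2:3]=[S+:9][O-:7].C/[CH:6]=[CH:2]\c1ccncc1>>C[C@H:6]1[CH2:3][S:9][O:7][C@H:2]1c1ccncc1`, with C3-C6 and O7-C2 as the new ones, and what is each molecule on the two sides?

The step drawn here, read from left to right, is a 1,3-dipolar cycloaddition of a sulfine (a thiocarbonyl oxide) to an alkene.

C3-C6 forms between the methylene carbon of the sulfine and the alkene carbon that bears the methyl group, and O7-C2 forms between the sulfine oxygen and the alkene carbon that bears the pyridine ring. C3-S9 drops to a single bond, and C6-C2 drops to a single bond. The sulfine on the left is a chain of three heavy atoms: C3 carries two hydrogens and a double bond to S9, S9 carries the formal positive charge, and O7, singly bonded to S9, carries the formal negative charge. In the alkene, C6 carries a methyl group and one hydrogen, while C2 carries one hydrogen and a pyridine ring, joined through the ring carbon opposite the ring nitrogen. The methyl group and the pyridine ring stand cis across C6-C2. The product on the right is a single molecule with a saturated five-membered ring of C6, C3, S9, O7 and C2. S9 and O7 carry no formal charge there. C6 and C2 are both stereocentres in the drawing.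

Only the level of the energy changes: the geometries are those of B3LYP-D3(BJ)/def2-SVP; a reaction energy is the difference between the separate, relaxed molecules of the two sides; all energies are electronic energies in the gas phase.

For this step the calculation gives a reaction energy of -44.6 kcal/mol at B3LYP-D3(BJ)/def2-SVP and of -26.9 kcal/mol at B3LYP-D3(BJ)/def2-TZVP: the reaction energy shifts by +17.7 kcal/mol.

Among the 512 steps counted for this class, the median shift is +18.3 kcal/mol, with eight of ten between +17.3 kcal/mol and +19.8 kcal/mol; among those counted, this step lies inside that span.

On a further step of the class, add 18.3 kcal/mol to the value at B3LYP-D3(BJ)/def2-SVP, and the result estimates its reaction energy at B3LYP-D3(BJ)/def2-TZVP, allowing 1.5 kcal/mol (how far the span above reaches from its median); what the margin covers is the shift's spread among the counted steps, not the error of either level.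

This step by the rule: -44.6 kcal/mol plus 18.3 kcal/mol comes to -26.3 kcal/mol; at B3LYP-D3(BJ)/def2-TZVP the calculation gives -26.9 kcal/mol; the difference, 0.6 kcal/mol, is inside the margin.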